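Groups first, in the step as drawn: `CC(=O)[C:2]#[N+:8][O-:1].CO[C@@H](C)[CH:6]=[O:9]>>CO[C@@H](C)[C@H:6]1[O:1][N:8]=[C:2](C(C)=O)[O:9]1`. The step drawn here, read from left to right, is a 1,3-dipolar cycloaddition of a nitrile oxide to a carbonyl group.

In the nitrile oxide, C2 carries an acetyl group and is triply bonded to N8. N8 bears the formal positive charge and is bonded to O1, which bears the formal negative charge. The other molecule is an aldehyde: C6 carries one hydrogen and is double-bonded to O9. Next to C6 stands a stereocentre with a methoxy group, a methyl group and a hydrogen on it. The product side has one molecule, with no formal charges, built around a five-membered ring that runs C6, O1, N8, C2, O9 and back to C6. Two bonds are new: C2-O9 and O1-C6. No bond is gone outright on the product side. C2-N8 drops to a double bond, and O9-C6 drops to a single bond. C2 now carries the acetyl group, O9 and its double bond to N8. C6 now carries O1, O9, its hydrogen and the side chain, and it is drawn as a second stereocentre with a defined configuration.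

The energies are electronic, in the gas phase; reaction energies are differences between the separate, relaxed molecules of the two sides; the geometries come from B3LYP-D3(BJ)/def2-SVP and stay the same at both levels. For this step the calculation gives a reaction energy of -34.8 kcal/mol at B3LYP-D3(BJ)/def2-SVP and of -42.4 kcal/mol at ωB97M-V/def2-TZVP; that is a shift of -7.6 kcal/mol. For this class (73 counted steps), the shift has its median at -7.9 kcal/mol; -9.0 kcal/mol to -6.8 kcal/mol holds eight of ten; this step is among those counted and lies inside that span. As to a further step of the class, take 7.9 kcal/mol off the value at B3LYP-D3(BJ)/def2-SVP, and the result estimates its reaction energy at ωB97M-V/def2-TZVP, with a margin of 1.1 kcal/mol (how far the span above reaches from its median); what the margin covers is the shift's spread among the counted steps, not the error of either level. Worked on this step, -34.8 kcal/mol less 7.9 kcal/mol makes -42.7 kcal/mol, against -42.4 kcal/mol at ωB97M-V/def2-TZVP, a gap of 0.3 kcal/mol, inside the margin.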